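`CC[CH:6]=[N+:5]=[N-:4].C1COC([C:2]#[CH:3])O1`

Let us start with what sits on the reacting atoms. C6 is the carbon end of the diazo unit, and it carries an ethyl group and one hydrogen. N5 stands in the middle of that unit, and N4 is its terminal nitrogen. On the alkyne, C3 carries a single hydrogen, while C2 carries a five-membered cyclic acetal ring with two oxygens. Here is the reaction as we draw it: `CC[CH:6]=[N+:5]=[N-:4].C1COC([C:2]#[CH:3])O1>>CC[C@H:6]1[N:5]=[N:4][CH:3]=[C:2]1C1OCCO1`. As drawn, from left to right, this step is a 1,3-dipolar cycloaddition of a diazo compound to an alkyne.

Reading the two sides, we see two bonds form, C6-C2 and N4-C3. C6-N5 drops to a single bond, and C2-C3, drawn triple on the left, is drawn double on the right. The reacting atoms make a ring of five atoms at the transition state.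

What would we say from the structures alone? The forecaster reasoned that the ethyl group should make C6 the nucleophilic end of the dipole. It judged the acetal a mild group that would leave the alkyne close to an unactivated terminal one. The forecaster expected that joining C6 to the substituted C2 would run against a gentle electronic bias, so the barrier should sit above that of an activated alkyne. The forecaster argued that trading the triple bond and the dipole for two new sigma bonds should give a negative reaction energy. It thought the ethyl group and the substituted ring carbon would trim this.

Now we need a height for the pass, and a convention for it. Here the level is ωB97M-V/def2-TZVP//B3LYP-D3(BJ)/def2-SVP in the gas phase, energies are told in electronic energy and a barrier is measured from the complex of the two partners, save where something else is named. The calculation gives a 15.6 kcal/mol barrier at ωB97M-V/def2-TZVP//B3LYP-D3(BJ)/def2-SVP in the gas phase, in electronic energy, above the complex of the two partners. The blind forecast of 17.0 kcal/mol for the barrier in electronic energy above the complex of the two partners at ωB97M-V/def2-TZVP//B3LYP-D3(BJ)/def2-SVP in the gas phase turned out 1.4 kcal/mol too high, which counts as a hit.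

Next we ask what other methods make of the same structures. With the saddle point and the minima on both sides kept as optimised at B3LYP-D3(BJ)/def2-SVP, the barrier in electronic energy above the complex of the two partners in the gas phase comes to 13.5 kcal/mol at B3LYP-D3(BJ)/def2-SVP, 15.5 kcal/mol at M06-2X/6-311+G(d,p), 13.3 kcal/mol at PBE0-D3(BJ)/def2-TZVP and 15.6 kcal/mol at ωB97M-V/def2-TZVP. We can put that spread in terms of shifts. With B3LYP-D3(BJ)/def2-SVP as the reference, M06-2X/6-311+G(d,p)//B3LYP-D3(BJ)/def2-SVP gives a barrier, counted from the complex of the two partners, that is 2.0 kcal/mol higher, in electronic energy in the gas phase. With B3LYP-D3(BJ)/def2-SVP as the reference, PBE0-D3(BJ)/def2-TZVP//B3LYP-D3(BJ)/def2-SVP moves the barrier, counted from the complex of the two partners, by no more than 0.2 kcal/mol, in electronic energy in the gas phase: the two values count as about the same.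

Last we ask what a continuum medium does to the climb. For acetonitrile, going from the gas phase to a conductor-like polarizable continuum model of acetonitrile at B3LYP-D3(BJ)/def2-SVP, in electronic energy, moves the barrier, counted from the complex of the two partners, by 0.3 kcal/mol: the two values count as about the same; going from the gas phase to the SMD (solvation model based on density) continuum model of acetonitrile at B3LYP-D3(BJ)/def2-SVP, in electronic energy, moves the barrier, counted from the complex of the two partners, by 0.4 kcal/mol: the two values count as about the same. For toluene, going from the gas phase to a conductor-like polarizable continuum model of toluene at B3LYP-D3(BJ)/def2-SVP, in electronic energy, moves the barrier, counted from the complex of the two partners, by 0.2 kcal/mol: the two values count as about the same; going from the gas phase to the SMD (solvation model based on density) continuum model of toluene at B3LYP-D3(BJ)/def2-SVP, in electronic energy, moves the barrier, counted from the complex of the two partners, by 0.3 kcal/mol: the two values count as about the same.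

Where does the step lead? We also have a -54.7 kcal/mol reaction energy at B3LYP-D3(BJ)/def2-SVP in the gas phase, in electronic energy, between the minima at the two ends of the path. We arrive at a -57.9 kcal/mol reaction energy at ωB97M-V/def2-TZVP//B3LYP-D3(BJ)/def2-SVP in the gas phase, in electronic energy, between the minima at the two ends of the path. The blind forecast of -52.0 kcal/mol for the reaction energy in electronic energy between the minima at the two ends of the path at ωB97M-V/def2-TZVP//B3LYP-D3(BJ)/def2-SVP in the gas phase turned out 5.9 kcal/mol too high.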